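What does this step do, and how is its barrier to be read?

Start with what sits on the reacting atoms as drawn in `C[CH-:4]/[NH+:8]=[N:2]\O.C[CH2:1]C>>C[CH:4]([NH:8][NH:2]O)[CH:1](C)C`. This step is classed by the bonds that change in it: a carbon-carbon bond forms, a hydrogen-nitrogen bond forms, a carbon-hydrogen bond breaks and a nitrogen-nitrogen double bond becomes a single bond; the other members are steps that start from two molecules, taken from a public data set and computed anew, that share this pattern. The class takes in which changing bonds share an atom and leaves out all else in a structure; in size the members go up to 9 non-hydrogen atoms.

The first molecule is an open chain of five non-hydrogen atoms. C4 bears a methyl group, one hydrogen and a formal negative charge, and it is bonded to N8. N8 bears one hydrogen and a formal positive charge, and a double bond joins it to N2, which carries a hydroxyl group. The two formal charges stand on neighbouring atoms, and the molecule as a whole is neutral. The second molecule is propane, and its central carbon C1 bears two methyl groups and two hydrogens, of which H1 is the one that reacts. C4-C1 forms between the two molecules. C1-H1 breaks, and N2-H1 forms. In the product C4 bears C1 in place of its formal negative charge, N2 bears the former H1 beside its hydroxyl group, N8 has no formal charge, and C1 has two methyl groups, one hydrogen and C4.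

The two barriers are taken from the separated molecules; one level serves throughout, B3LYP-D3(BJ)/def2-SVP in the gas phase, for geometries and harmonic frequencies too; in this class two molecules meet at the saddle point. The zero-point energy is the vibrational energy left at absolute zero; the saddle point's share less the starting point's is added to the electronic barrier. For this step the calculation gives 41.6 kcal/mol in electronic energy and 39.6 kcal/mol with zero-point energy: its correction is -2.0 kcal/mol. In the 36 steps counted for this class the median correction is -1.1 kcal/mol, four in five from -2.0 kcal/mol to -0.4 kcal/mol; this step's correction lies at the lower end of that range. On a further step of the class take 1.1 kcal/mol off the electronic barrier and keep a margin of 0.9 kcal/mol: that held in at least four of five counted steps. Checked on this step itself: 40.5 kcal/mol from the rule, 39.6 kcal/mol from the calculation, a distance of 0.9 kcal/mol, inside the margin.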